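`FC(F)(F)[C:7]#[N+:5][O-:8].FC(F)(F)/[N:9]=[CH:4]/c1ccccc1`

The ring in which the bonds change has five atoms, C7, N5, O8, C4 and N9, and they come from two molecules: `FC(F)(F)[C:7]#[N+:5][O-:8].FC(F)(F)/[N:9]=[CH:4]/c1ccccc1>>FC(F)(F)[C:7]1=[N:5][O:8][C@H:4](c2ccccc2)[N:9]1C(F)(F)F`. The step drawn here, read from left to right, is a 1,3-dipolar cycloaddition of a nitrile oxide to an imine.

The left side holds two separate molecules. The first is the nitrile oxide, a chain of three reacting atoms: C7 is joined to N5 by a triple bond, and N5 is joined to O8. As drawn, N5 carries a formal positive charge and O8 a formal negative charge. A trifluoromethyl group sits on C7. The second molecule is the imine, with a double bond between N9 and C4, drawn in its E form. C4 carries a phenyl ring and one hydrogen, and N9 carries a second trifluoromethyl group.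

The right side holds one molecule, a neutral five-membered ring with the formal charges of the nitrile oxide gone. Two bonds are new there. C7-N9 forms between the carbon end of the nitrile oxide and the imine nitrogen, and O8-C4 forms between its oxygen end and the imine carbon. No pair of bonded atoms comes apart in this step. What is lost is one of the three bonds between C7 and N5, which leaves a double bond in the ring, and one of the two bonds between N9 and C4: N9-C4 drops to a single bond. C4 is a stereocentre in the product, drawn as one definite hand.

In this class two molecules become one; the level is B3LYP-D3(BJ)/def2-SVP in the gas phase, for geometries and harmonic frequencies too; a reaction energy here is the product side's energy less the reactant side's, taken between the separate, relaxed molecules of the two sides. For this step the calculation gives a reaction energy of -34.5 kcal/mol in electronic energy and of -31.6 kcal/mol with zero-point energy: its correction is +2.9 kcal/mol. The correction is a change in zero-point energy, the energy that every vibration keeps even at absolute zero: two molecules end as one, so free motion has turned into further vibrations, and the product side holds more zero-point energy. Taking every class together, over 22,029 computed steps in which two molecules become one, none larger than 28 non-hydrogen atoms, +4.5 kcal/mol is the median correction, and from +3.4 kcal/mol to +5.6 kcal/mol lie four in five; for a step whose class is not counted, that gives: electronic reaction energy plus 4.5 kcal/mol, margin 1.1 kcal/mol. That count is mostly of cycloadditions, though, and a whole class of any kind can lie outside its margin. Within the class, over 74 counted steps, the correction has its median at +4.1 kcal/mol; +3.5 kcal/mol to +5.0 kcal/mol holds four of five; the step told here stands under that range. On a further step of the class the estimate of the reaction energy with zero-point energy is its electronic reaction energy plus 4.1 kcal/mol, give or take 0.9 kcal/mol, that range's farthest reach from its median; the margins told here describe the correction's spread, not the reaction energy's accuracy. For this step the count of molecules alone leads to -30.0 kcal/mol, the calculation to -31.6 kcal/mol: a gap of 1.6 kcal/mol, outside the count's margin of 1.1 kcal/mol. With the class known, -34.5 kcal/mol plus 4.1 kcal/mol comes to -30.4 kcal/mol, which leaves 1.2 kcal/mol to the computed -31.6 kcal/mol, outside the class's margin of 0.9 kcal/mol; here the class's rule comes nearer.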